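`COC(=O)C[C@:9]12[N:6]=[N:4][C@H:7]([N:3]=[N:1]1)[CH:10]=[C:5]2C>>COC(=O)C[c:9]1[n:6][n:4][cH:7][cH:10][c:5]1C.[N:3]#[N:1]`

`CCC[C@:9]12C(C)=[CH:10][C@H:7]([N:4]=[N:6]1)[N:3]=[N:1]2>>CCC[c:9]1c(C)[cH:10][cH:7][n:4][n:6]1.[N:3]#[N:1]`

The two reactions shown share their class: either one, taken from left to right as drawn, is a retro-Diels-Alder loss of dinitrogen from the bicyclic adduct of an azine and an alkyne.

The single change between the two structures is the group on C9: the (methoxycarbonyl)methyl member carries a (methoxycarbonyl)methyl group there, the propyl member a propyl group, and nothing else differs. On the left-hand side of each reaction stands one bicyclic molecule, with C9 and C7 as bridgeheads, joined by three two-atom bridges: N1 and N3, N6 and N4, C5 and C10. On the right-hand side stand two molecules: a six-membered ring of C9, N6, N4, C7, C10 and C5, and dinitrogen, made up of N1 and N3. In both members two bonds break, C9-N1 and N3-C7. No pair of atoms unbonded on the left-hand side is bonded on the right-hand side. N1-N3, drawn double on the left, is a triple bond on the right. C9-N6, C7-N4 and C7-C10, single bonds on the left, gain double-bond character in the ring. N4-N6 drops to a single bond. The changed group stands directly on an atom whose bonds change: on the left-hand side it is attached to the bridgehead C9, an end of C9-N1, and on the right-hand side to C9 as a ring atom between N6 and C5.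

Which member has the lower, that is the more negative, reaction energy is said only for differences above 1.0 kcal/mol; the level B3LYP-D3(BJ)/def2-SVP and the gas phase are common to the four reaction energies; the same structures, optimised at B3LYP-D3(BJ)/def2-SVP, are used for both kinds of energy, and the harmonic frequencies come from that level; for both members the reaction energy is taken between the separate, relaxed molecules of the two sides, right-hand side less left-hand side; a molecule's zero-point-corrected energy takes in, beside the electronic energy, the energy that its harmonic vibrations keep at absolute zero.

Taken in electronic energy, the reaction energy is -60.1 kcal/mol in the (methoxycarbonyl)methyl member's case and -59.0 kcal/mol in the propyl member's; the difference comes to 1.1 kcal/mol, and the lower value belongs to the (methoxycarbonyl)methyl member.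

In the zero-point-corrected energy the (methoxycarbonyl)methyl member shows a reaction energy of -62.5 kcal/mol, the propyl member one of -61.4 kcal/mol; the (methoxycarbonyl)methyl member's reaction energy is the lower of the two, by 1.1 kcal/mol.

The difference, the propyl member's reaction energy less the (methoxycarbonyl)methyl member's, is what a formal exchange would cost or give: the propyl member's reaction forwards together with the (methoxycarbonyl)methyl member's backwards.

Between electronic energy and the zero-point-corrected energy the shifts in reaction energy are -2.4 kcal/mol for the (methoxycarbonyl)methyl member, -2.4 kcal/mol for the propyl member; the difference is +1.1 kcal/mol both times: unchanged to the tenth.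

For 53 counted pairs from 42 reactions of the class, a pair's difference changes by a median of 0.1 kcal/mol, against 2.4 kcal/mol for a reaction energy alone, both as sizes; in eight pairs out of ten the change is 0.2 kcal/mol or less; for the 30 pairs that can be ranked in electronic energy, the ranking in the zero-point-corrected energy is the same in 29, reversed in none and too close to call in 1; this pair was itself counted for the class.

In the case of one more pair from this class, no correction is applied: the difference in electronic energy is taken over in the zero-point-corrected energy, and eight times out of ten that misses by 0.2 kcal/mol or less; the lower member stays the lower in 29 of 30 pairs that can be ranked; a difference changes by 0.1 kcal/mol in the median, a reaction energy on its own shifts by 2.4 kcal/mol: at least twice as much; the counts compare one setting with the other and give no verdict on the harmonic treatment.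

In this pair the difference is the same to the tenth at both settings, within the rule's 0.2 kcal/mol; in electronic energy as in the zero-point-corrected energy, the lower reaction energy belongs to the (methoxycarbonyl)methyl member.

How often such an estimate holds was counted on some computed cases of the class; for further cases it may hold less often.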